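`CC(C)(C)Oc1cc2[c:4]([C:1](=[O:9])[O-:8])[n:2][o:10][c:5]2cc1F`

A: Two bonds have to break, C1-C4 and N2-O10, and the drawing shows no new bond between atoms that start apart. The reaction as drawn is `CC(C)(C)Oc1cc2[c:4]([C:1](=[O:9])[O-:8])[n:2][o:10][c:5]2cc1F>>CC(C)(C)Oc1cc([C:4]#[N:2])[c:5]([O-:10])cc1F.[C:1](=[O:9])=[O:8]`. The step drawn here, read from left to right, is a Kemp decarboxylation, in which a 1,2-benzisoxazole-3-carboxylate loses carbon dioxide as the N-O bond breaks, drawn as one step.

B: Read the reactant for me. What sits where?

A: It has a five-membered ring fused to a benzene ring, and the benzene ring bears a tert-butoxy group and a fluorine on neighbouring carbons. In the five-membered ring, C4 is bonded to N2, N2 to O10, and O10 to C5. The carboxylate sits on C4: its carbon is C1, its oxygens O8 and O9.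

B: So C4 stands between C1 and N2. And what does the product side hold?

A: C4 and N2 stay joined, now as the cyano group, with C4-N2 drawn as a triple bond. O10 stays on C5 and carries the minus sign, which the reactant shows on O8. C1 departs with O8 and O9 as carbon dioxide, where O8-C1 is drawn as a double bond.

B: Then walk the path from the reactant end. Set the terms for the numbers first.

A: Bond orders are Wiberg bond orders in the IAO basis. Unless the sentence names something else, read every energy as electronic energy at B3LYP-D3(BJ)/ma-def2-SVP (with p functions on hydrogen) in a conductor-like polarizable continuum model of acetonitrile and every barrier as measured from the minimum at the reactant end of the path; the geometries were optimised in that medium too.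

B: Where do C1-C4 and N2-O10 stand as the top comes near?

A: In the calculation, once 51% of the stretch of the path in which the bonds change lies behind, the electronic energy at B3LYP-D3(BJ)/ma-def2-SVP (with p functions on hydrogen) in a conductor-like polarizable continuum model of acetonitrile has come to 19.7 kcal/mol above the minimum at the reactant end of the path; C1-C4 measures 1.76 Å (bond order 0.56), N2-O10 measures 2.07 Å (0.42).

B: Where does the transition state lie?

A: The transition state lies at 55% of the stretch of the path in which the bonds change.

B: And how do the bond orders place it?

A: Early or late is judged here by the bond orders: on average the two breaking bonds have come 56% of their way at the transition state (early under 40%, late over 60%), which makes it central; the place on the way, in per cent of the stretch, is a second measure.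

B: How high does it stand?

A: The calculation finds a barrier that comes to 19.8 kcal/mol in electronic energy above the minimum at the reactant end of the path at B3LYP-D3(BJ)/ma-def2-SVP (with p functions on hydrogen) in a conductor-like polarizable continuum model of acetonitrile. Beside it stands a barrier that comes to 27.4 kcal/mol in electronic energy above the minimum at the reactant end of the path at ωB97M-V/def2-TZVP//B3LYP-D3(BJ)/ma-def2-SVP (with p functions on hydrogen) in a conductor-like polarizable continuum model of acetonitrile.

B: Do C1-C4 and N2-O10 change together or one after the other?

A: Along the path C1-C4 lags behind N2-O10.

B: At which points of the stretch?

A: N2-O10 reaches half of its change at 43% of the stretch of the path in which the bonds change, and C1-C4 reaches half of its change at 59% of that stretch.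

B: Now C1-C4 and N2-O10 towards the close of the stretch. Where are they there?

A: Once 99% of the stretch of the path in which the bonds change lies behind, the electronic energy at B3LYP-D3(BJ)/ma-def2-SVP (with p functions on hydrogen) in a conductor-like polarizable continuum model of acetonitrile has come to 3.6 kcal/mol above the minimum at the reactant end of the path; C1-C4 measures 2.28 Å (bond order 0.08), N2-O10 measures 2.51 Å (0.05). The path goes on beyond the point at 99% of that stretch: the energy there is still 30.1 kcal/mol above the minimum at the product end of the path. The step carries a reaction energy of -26.5 kcal/mol in electronic energy between the minima at the two ends of the path at B3LYP-D3(BJ)/ma-def2-SVP (with p functions on hydrogen) in a conductor-like polarizable continuum model of acetonitrile.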